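In `O=[N+]([O-])c1ccc([C:8]#[N+:6][CH2-:3])cc1.CC(=O)[C:7]#[CH:2]>>CC(=O)[C:7]1=[CH:2][C:8](c2ccc([N+](=O)[O-])cc2)=[N:6][CH2:3]1`, two carbon-carbon bonds have to be made, C8-C2 and C3-C7, and no bond is drawn as broken outright. C8 is the carbon that carries the nitrophenyl ring, C3 is the methylene end, and N6 stands between them. In the alkyne, C2 is the terminal carbon and C7 bears the acetyl group. As drawn, C8-N6 drops from a triple to a double bond, and C2-C7 does the same. The atoms C7, C2, C8, N6 and C3 then make up one ring of five atoms in the product. As drawn, from left to right, this step is a 1,3-dipolar cycloaddition of a nitrile ylide to an alkyne.

How high is the barrier of this step? Which number does that word stand for once the kind of energy changes, and what becomes of it when the count starts from another point?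

The level is ωB97M-V/def2-TZVP//B3LYP-D3(BJ)/def2-SVP in the gas phase and the energies are given in electronic energy, unless something else is named; a barrier is counted from the separated molecules. The step carries a barrier of 2.4 kcal/mol in electronic energy above the separated molecules at ωB97M-V/def2-TZVP//B3LYP-D3(BJ)/def2-SVP in the gas phase. The zero-point term comes next, and with it the step shows a barrier of 3.2 kcal/mol in electronic energy with zero-point energy above the separated molecules at ωB97M-V/def2-TZVP//B3LYP-D3(BJ)/def2-SVP in the gas phase. The enthalpy entry is a barrier of 3.0 kcal/mol in enthalpy above the separated molecules at ωB97M-V/def2-TZVP//B3LYP-D3(BJ)/def2-SVP in the gas phase. Free energy is the next kind to consider. The harmonic treatment yields a barrier of 14.9 kcal/mol in free energy (harmonic, 1 atm) above the separated molecules at ωB97M-V/def2-TZVP//B3LYP-D3(BJ)/def2-SVP in the gas phase. The treatment of low modes after Grimme gives each vibration an entropy between that of a harmonic oscillator and that of a free rotor, closer to the rotor the softer the vibration, while zero-point energy and enthalpy stay harmonic. With this treatment the step has a barrier of 16.3 kcal/mol in free energy (low modes after Grimme, 1 atm) above the separated molecules at ωB97M-V/def2-TZVP//B3LYP-D3(BJ)/def2-SVP in the gas phase. One setting remains, the standard state. Under the other standard state the harmonic treatment yields a barrier of 13.0 kcal/mol in free energy (harmonic, 1 M) above the separated molecules at ωB97M-V/def2-TZVP//B3LYP-D3(BJ)/def2-SVP in the gas phase. The Grimme treatment under that same standard state yields a barrier of 14.4 kcal/mol in free energy (low modes after Grimme, 1 M) above the separated molecules at ωB97M-V/def2-TZVP//B3LYP-D3(BJ)/def2-SVP in the gas phase.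

Each number up to here has the separated molecules as its zero. The two partners also form a complex, and the count can begin there. From that complex the step has a barrier of 7.8 kcal/mol in electronic energy above the complex of the two partners at ωB97M-V/def2-TZVP//B3LYP-D3(BJ)/def2-SVP in the gas phase. The same zero in free energy gives a barrier of 8.9 kcal/mol in free energy (low modes after Grimme, 1 atm) above the complex of the two partners at ωB97M-V/def2-TZVP//B3LYP-D3(BJ)/def2-SVP in the gas phase. Counted from the complex of the two partners the barrier in electronic energy at B3LYP-D3(BJ)/def2-SVP in the gas phase is 7.8 kcal/mol higher than counted from the separated molecules. The depth of the complex is no sharp number here: in a double-zeta basis close partners borrow each other's basis functions, and that lowers both the complex and the transition state by a few kcal/mol against the separated molecules.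

Where does the step lead? The path ends at `CC(=O)C1=CC(c2ccc([N+](=O)[O-])cc2)=NC1`. The step has a reaction energy in electronic energy between the minima at the two ends of the path at B3LYP-D3(BJ)/def2-SVP in the gas phase that comes to -89.9 kcal/mol. It also has a reaction energy in electronic energy between the minima at the two ends of the path at ωB97M-V/def2-TZVP//B3LYP-D3(BJ)/def2-SVP in the gas phase that comes to -95.3 kcal/mol.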